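We draw the two reactants on the board, the acetoxymethyl member `[CH2:8]=[CH:2][CH2:1][C@@H:3]([CH:7]=[CH2:6])COC(C)=O` and the phenoxy member `[CH2:8]=[CH:2][CH2:1][C@H:3]([CH:7]=[CH2:6])Oc1ccccc1`. In each, C3 carries a hydrogen, an allyl arm and a vinyl arm. The allyl arm runs C1, C2, C8, with its double bond between C2 and C8. The vinyl arm runs C7, C6. Pushing arrows around these six atoms, we see C1-C3 break and C8-C6 form. C2-C1 rises to a double bond, and so does C3-C7. C8-C2 drops to a single bond, and so does C7-C6. In both members the reacting atoms form a ring of six atoms at the transition state, in a chair.

Now the one change. The fourth substituent on C3 is what differs, and C3 loses a bond in this step. The changed group therefore stands directly on a reacting atom. In the phenoxy member an oxygen is bonded to C3, and the phenyl ring hangs on that oxygen. In the acetoxymethyl member a methylene is bonded to C3, and the ester oxygen sits on that methylene. In both products the changed group stands on C3, at one end of the new C3-C7 double bond.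

What would a forecaster working from the structures alone expect? The forecaster pictured the acetoxymethyl group as a substituted methyl whose ester function would stay out of conjugation with the changing bonds. The forecaster reasoned that C3 should take on partial allylic radical character as C1-C3 lengthens. The forecaster argued that an oxygen lone pair next to C3 would stabilise that character. The forecaster thought the aryl ring would temper this donation, but that a donor effect would remain. The forecaster expected the conjugated enol ether in the product to make the reaction more exothermic, and it reasoned that the transition state would inherit part of that stabilisation. The forecaster concluded that the phenoxy member would have the lower barrier by a definite gap.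

Barriers are counted from the reactant at its lowest located minimum; unless something else is named they are given in electronic energy, in the gas phase, at ωB97M-V/def2-TZVP//B3LYP-D3(BJ)/def2-SVP. On the direction of the effect, the blind forecast that the phenoxy member would have the lower barrier does not hold: the barrier in electronic energy above the reactant at its lowest located minimum at ωB97M-V/def2-TZVP//B3LYP-D3(BJ)/def2-SVP in the gas phase for the phenoxy member, 39.0 kcal/mol, is higher than that for the acetoxymethyl member, 37.9 kcal/mol. The blind forecast of 2.5 kcal/mol for the gap by which the phenoxy member would lie below the other, both barriers taken in electronic energy above the reactant at its lowest located minimum at ωB97M-V/def2-TZVP//B3LYP-D3(BJ)/def2-SVP in the gas phase, came out 3.6 kcal/mol too large. Stated from one member to the other, the barrier in electronic energy above the reactant at its lowest located minimum at ωB97M-V/def2-TZVP//B3LYP-D3(BJ)/def2-SVP in the gas phase of the acetoxymethyl member lies 1.1 kcal/mol below that of the phenoxy member.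

Now we turn to each member's transition state. By bond order is meant the Wiberg bond order in the IAO basis, by charge the IAO charge, at B3LYP-D3(BJ)/def2-SVP. We start at the carbon that carries the changed group. On that atom, the charge on C3 at the transition state of the acetoxymethyl member, -0.12 e, is more negative than that at the transition state of the phenoxy member, 0.08 e. Next we ask about C1-C3, then C8-C6, then how evenly the two bonds change, and then the charges at C8, C1 and C6. The two members are about the same in the mean share of their change in bond order that the two forming and breaking bonds have made, the charge on C8, the charge on C1, the charge on C6 and the synchronicity, all at the transition state. Where on the path does the saddle point stand for each member? The transition state is central in both members. And where does the step end? The reaction energy in electronic energy between the separate, relaxed molecules of the two sides at ωB97M-V/def2-TZVP//B3LYP-D3(BJ)/def2-SVP in the gas phase for the phenoxy member, -1.2 kcal/mol, and that for the acetoxymethyl member, -0.4 kcal/mol, are about the same. We close on the barriers once again: the barrier in electronic energy above the reactant at its lowest located minimum at B3LYP-D3(BJ)/def2-SVP in the gas phase for the phenoxy member, 31.8 kcal/mol, and that for the acetoxymethyl member, 32.1 kcal/mol, are about the same.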